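What can the forecaster see, and what can it not? It sees the structures, the bonds that change, the level and the medium; it sees no number of the calculation. So let us put the step on the board as it saw it: `c1c(F)cc2c(c[nH]c2n1)-c1ncc(c(N[C@H](C[C@:1]([NH2+:7]CCC)([O-:5])OCC(F)(F)F)C(C)(C)C)n1)F.[O:10]=[c:3]1[nH:8]cccc1>>c1c2c([nH]cc2-c2ncc(F)c(n2)N[C@H](C[C@@:1](OCC(F)(F)F)([OH:5])[NH:7]CCC)C(C)(C)C)ncc1F.c1c[n:8][c:3](cc1)[OH:10]`. As drawn, the step is a proton relay via 2-pyridone that turns a zwitterionic tetrahedral adduct into the neutral one.

Let us read the drawing slowly. In the substrate, C1 carries O5 with its formal negative charge, a trifluoroethoxy group, a carbon chain and N7. That nitrogen bears a propyl group and the formal positive charge, and H7 is one of its hydrogens. The chain holds a tert-butyl group and a fluorinated ring system, and none of the bonds that change lies there. In the pyridone, H8 sits on the ring nitrogen N8, and O10 is double-bonded to C3. As drawn, O5-H8 forms and H7-O10 forms, while N7-H7 breaks and N8-H8 breaks. In the products, O5 carries the former H8 and O10 carries the former H7.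

Now the forecaster's thinking on the height of the step. The forecaster judged O5 a strongly basic alkoxide and N7 a strongly acidic ammonium centre. It reasoned that such a charge-separated adduct would be very high in energy in the gas phase. The forecaster expected that neutralising both charges would release a great deal of energy. It concluded that the cost of the step would lie mainly in compressing the heavy-atom framework and moving two protons.

For H8, the forecaster argued that the basic alkoxide should drive the event. It reasoned that strong exothermicity would leave H8 short of full delivery to O5. The forecaster thought that the high basicity of O5 would push H8 past the midpoint. It pictured H8 almost centred between N8 and O5, slightly nearer oxygen.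

Let us turn to the calculation. The origin of the energies and geometries is a neural network potential named OrbMol v2. Gas-phase electronic energy is meant, counted from the starting minimum; at the start of the path the molecules lie together as a single complex.

How high is the saddle point? The calculation gives a barrier that comes to 5.4 kcal/mol. The blind forecast of 3.5 kcal/mol for the barrier came out 1.9 kcal/mol too low. Beside that barrier we write a -2.8 kcal/mol reaction energy from the first minimum to the last, the products lying together as one complex. At this level, and counted from complex to complex, the step releases less energy than the forecaster expected. Only one starting conformer and arrangement of the partners was followed.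

Now the geometry, one picture at a time. On the reactant side both hydrogens sit on nitrogen, with N7-H7 measuring 1.05 Å at the reactant end and an N8-H8 distance of 1.04 Å at the path's reactant end. On the product side both sit on oxygen, with O5-H8 measuring 0.99 Å at the product end and an H7-O10 distance of 0.99 Å at the path's end.

Take H7 at the saddle, where it stands between N7 and O10. The computed structure shows an N7-H7 distance of 1.31 Å at the saddle point and an H7-O10 distance of 1.19 Å at the saddle point. The bond orders are Wiberg's, computed with GFN2-xTB. For the same hydrogen we can write an N7-H7 bond order of 0.41 at the transition state and an H7-O10 bond order of 0.46. The two carbon-oxygen bonds on our list come out with a C1-O5 bond order of 1.16 and an O10-C3 bond order of 1.30. Around H8 the same picture gives an O5-H8 bond order of 0.31 and an N8-H8 bond order of 0.57.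

What about the distances around H8? On the oxygen side we read an O5-H8 distance of 1.32 Å in the transition structure. The forecast of 1.22 Å for O5-H8 proved 0.10 Å too short. On the nitrogen side we read an N8-H8 distance of 1.18 Å at the transition state. The forecast of 1.27 Å for N8-H8 was 0.09 Å too long. The potential approximates ωB97M-V in def2-TZVPD. To agree with DFT on like steps, the energy of the saddle point was lowered by three tenths of a kcal/mol. Electronic energies contain no zero-point energy, and a hydrogen moves in this step.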